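`CC[N:4]=[N+:8]=[N-:3].C[C:7](C=O)=[CH2:1]>>CC[N:4]1[N:8]=[N:3][CH2:1][C@@:7]1(C)C=O`

`C[N:4]=[N+:8]=[N-:3].C[C:7](C=O)=[CH2:1]>>C[N:4]1[N:8]=[N:3][CH2:1][C@:7]1(C)C=O`

Taken from left to right as drawn, each of the two reactions is a 1,3-dipolar cycloaddition of an azide to an alkene.

The single change between the two structures is the group on N4: an ethyl group in the ethyl member, a methyl group in the methyl member. The two products are drawn with opposite configurations at C7, but that choice is arbitrary: each reaction gives both mirror images of its product. The left-hand side of each reaction holds two molecules. One is the azide, a chain of N4, N8 and N3 with a positive formal charge on N8 and a negative one on N3. The other, identical in both members, is an alkene with the double bond C7-C1: C1 is a methylene end, and C7 bears a methyl group and an aldehyde group. The right-hand side of each reaction holds one molecule, a five-membered ring of N4, N8, N3, C1 and C7, with no formal charges. It has two bonds that the left-hand side lacks: N4-C7 and N3-C1. C7-C1 drops to a single bond, and N4-N8 drops to a single bond. The changed group is bonded directly to N4 on both sides, and N4 is an atom whose bonds change: it is one end of the new bond N4-C7 and of N4-N8. The atoms of the other new bond lie further off: N3 is separated from N4 by N8, and on the left-hand side C1 stands in the other molecule.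

Which member has the lower, that is the more negative, reaction energy is said only for differences above 1.0 kcal/mol; the four numbers rest on the structures optimised at B3LYP-D3(BJ)/def2-SVP; neither the kind of energy nor the medium changes: each number is an electronic reaction energy in the gas phase; both reaction energies are defined alike: the difference between the separate, relaxed molecules of the two sides, with the left-hand side subtracted.

The ethyl member's reaction energy at B3LYP/def2-SVP amounts to -16.3 kcal/mol, the methyl member's to -17.4 kcal/mol; the methyl member's reaction energy is the lower of the two, by 1.1 kcal/mol.

Taken at B3LYP-D3(BJ)/def2-SVP, the reaction energy is -24.2 kcal/mol in the ethyl member's case and -24.3 kcal/mol in the methyl member's, 0.1 kcal/mol from each other: no lower member is named.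

The difference, the methyl member's reaction energy less the ethyl member's, is what a formal exchange would cost or give: the methyl member's reaction forwards together with the ethyl member's backwards.

On going from B3LYP/def2-SVP to B3LYP-D3(BJ)/def2-SVP the reaction energy of the ethyl member shifts by -7.9 kcal/mol, the one of the methyl member by -6.9 kcal/mol; the difference was -1.1 kcal/mol and becomes -0.1 kcal/mol: a change of 1.0 kcal/mol.

The count for this class covers 837 pairs built from 758 reactions: the median shift of a reaction energy is 7.1 kcal/mol in size, the median change of a difference 0.6 kcal/mol; eight in ten differences change by 1.2 kcal/mol or less; a lower member can be named at B3LYP/def2-SVP in 578 pairs: at B3LYP-D3(BJ)/def2-SVP the same member is lower in 501, the other in none, and the call is too close in 77; this pair is one of the pairs counted for the class.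

If a further pair from the class is to be judged, the difference at B3LYP/def2-SVP serves as the estimate at B3LYP-D3(BJ)/def2-SVP, to within 1.2 kcal/mol eight times out of ten; the lower member stays the lower in 501 of 578 pairs that can be ranked; single reaction energies are shifted at least twice as much, 7.1 kcal/mol against 0.6 kcal/mol in the median; whether either level is right in itself, these counts do not say.

This pair: a change of 1.0 kcal/mol in the difference, within the 1.2 kcal/mol that covers eight pairs in ten; and a ranking is possible at B3LYP/def2-SVP (the methyl member lower) but not at B3LYP-D3(BJ)/def2-SVP.

How often such an estimate holds was counted on some computed cases of the class; for further cases it may hold less often.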